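I start with `CC[c:2]1o[cH:3][cH:8][cH:7]1`. An ethyl group sits on C2, right next to the ring oxygen. C3 stands on the other side of that oxygen and carries a hydrogen. Now `C1COC([CH:9]=[O:4])O1`. C9 is the carbonyl carbon. It carries a hydrogen and is attached to a five-membered ring with two oxygens in it. O4 is the carbonyl oxygen. The product as drawn is `CC[C@@:2]12O[C@@H:3]([CH:8]=[CH:7]1)[O:4][C@H:9]2C1OCCO1`.

I compare the two sides. C2-C9 forms. C3-O4 forms. C9-O4 drops to a single bond. C2-C7 drops to a single bond. C8-C3 drops to a single bond. C7-C8 rises to a double bond. So the carbon with the ethyl group bonds to the carbonyl carbon, and the carbonyl oxygen bonds to the carbon across the ring oxygen.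

As drawn, from left to right, this step is a hetero-Diels-Alder reaction of a diene with a heterodienophile.

Now the calculation. The saddle point and the minima on both sides were optimised at B3LYP-D3(BJ)/def2-SVP in gas phase. At the saddle point the reacting atoms form a ring of six atoms, and the shape is endo.

I have three questions. How high is the barrier? Where does the reaction energy land? How far do these numbers differ from level to level?

Unless something else is named, an energy here is an electronic energy at B3LYP-D3(BJ)/def2-SVP in the gas phase and a barrier is counted from the separated molecules. The step has a barrier of 15.2 kcal/mol in electronic energy above the separated molecules at B3LYP-D3(BJ)/def2-SVP in the gas phase. For the two sides, the calculation arrives at a reaction energy that comes to 0.1 kcal/mol in electronic energy between the separate, relaxed molecules of the two sides at B3LYP-D3(BJ)/def2-SVP in the gas phase.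

Every other level is a single point on those structures. I take them one name at a time, and I leave the pair whose names begin alike for the end.

I open the round with PBE0-D3(BJ)/def2-TZVP. It gives a barrier of 15.8 kcal/mol in electronic energy above the separated molecules at PBE0-D3(BJ)/def2-TZVP//B3LYP-D3(BJ)/def2-SVP in the gas phase. Beside it stands a reaction energy that comes to -2.9 kcal/mol in electronic energy between the separate, relaxed molecules of the two sides at PBE0-D3(BJ)/def2-TZVP//B3LYP-D3(BJ)/def2-SVP in the gas phase. What is the shift? Set against B3LYP-D3(BJ)/def2-SVP, PBE0-D3(BJ)/def2-TZVP//B3LYP-D3(BJ)/def2-SVP moves the barrier, counted from the separated molecules, by 0.6 kcal/mol: the two values count as about the same; both barriers are in electronic energy in the gas phase.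

I move on to M06-2X/6-311+G(d,p). Here the step has a barrier of 17.6 kcal/mol in electronic energy above the separated molecules at M06-2X/6-311+G(d,p)//B3LYP-D3(BJ)/def2-SVP in the gas phase. Its partner is a reaction energy that comes to -3.2 kcal/mol in electronic energy between the separate, relaxed molecules of the two sides at M06-2X/6-311+G(d,p)//B3LYP-D3(BJ)/def2-SVP in the gas phase. And the shift? Set against B3LYP-D3(BJ)/def2-SVP, M06-2X/6-311+G(d,p)//B3LYP-D3(BJ)/def2-SVP raises the barrier, counted from the separated molecules, by 2.4 kcal/mol; both barriers are in electronic energy in the gas phase.

Now the pair, beginning with ωB97M-V/def2-TZVP. It gives a barrier of 18.0 kcal/mol in electronic energy above the separated molecules at ωB97M-V/def2-TZVP//B3LYP-D3(BJ)/def2-SVP in the gas phase. With it comes a reaction energy that comes to -3.2 kcal/mol in electronic energy between the separate, relaxed molecules of the two sides at ωB97M-V/def2-TZVP//B3LYP-D3(BJ)/def2-SVP in the gas phase. I write down the shift. Set against B3LYP-D3(BJ)/def2-SVP, ωB97M-V/def2-TZVP//B3LYP-D3(BJ)/def2-SVP raises the barrier, counted from the separated molecules, by 2.8 kcal/mol; both barriers are in electronic energy in the gas phase.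

One name remains, ωB97X-D/def2-SVP. The step has a barrier of 16.4 kcal/mol in electronic energy above the separated molecules at ωB97X-D/def2-SVP//B3LYP-D3(BJ)/def2-SVP in the gas phase. Next to it I note a reaction energy that comes to -4.4 kcal/mol in electronic energy between the separate, relaxed molecules of the two sides at ωB97X-D/def2-SVP//B3LYP-D3(BJ)/def2-SVP in the gas phase. One shift is still open. Set against B3LYP-D3(BJ)/def2-SVP, ωB97X-D/def2-SVP//B3LYP-D3(BJ)/def2-SVP raises the barrier, counted from the separated molecules, by 1.2 kcal/mol; both barriers are in electronic energy in the gas phase.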